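`C[Si](C)(C)[N:5]=[N+:3]=[N-:4].CO/[CH:1]=[CH:6]/C`

Look at the ring in which everything happens: five atoms, N5, N3, N4, C6 and C1. Three of them come from one molecule and two from the other, and partner A is `C[Si](C)(C)[N:5]=[N+:3]=[N-:4]`, which bears N3, N4 and N5, and partner B is `C/[CH:6]=[CH:1]/OC`, which bears C1 and C6. The whole step is `C[Si](C)(C)[N:5]=[N+:3]=[N-:4].CO/[CH:1]=[CH:6]/C>>CO[C@H:1]1[N:5]([Si](C)(C)C)[N:3]=[N:4][C@@H:6]1C`.

What has to change? Read it off the drawing. N5-C1 forms and N4-C6 forms, and with these two new bonds the ring closes. C1-C6 drops to a single bond, and so does N3-N5. Nothing is marked as breaking outright.

Now look at what sits on the reacting atoms. N5 carries the trimethylsilyl group, while N4 is the free end of the chain of three nitrogens. C1 bears the methoxy group, and C6 bears a methyl group. So the two ends of each molecule are unlike, and the two new bonds are unlike as well. That leaves you with questions. How long is each new bond at the saddle point? Do the bonds change in one go? Where between the two sides does the saddle point lie?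

Take the lengths. In the optimised structure, N4-C6 at the transition state, 2.09 Å, is shorter than N5-C1, 2.17 Å. For scale, the finished ring has N5-C1 at 1.46 Å at the product end of the path and N4-C6 at 1.48 Å.

How far has each bond come? A word on the measures: charges are IAO charges and bond orders are Wiberg bond orders in the IAO basis, at B3LYP-D3(BJ)/def2-SVP. By these, N5-C1 stands at 32% of its change in bond order at the transition state, and N4-C6 stands at 41% of its change in bond order. As for the course of the path, along the path the bonds change in one stage. And the position? The saddle point is early.

Which molecule hands over electrons? The calculation finds that partner B has given up 0.12 e of charge at the transition state.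

Now you need energies, and a convention for them: energies are given in free energy (low modes after Grimme, 1 M) at M06-2X/def2-TZVP//B3LYP-D3(BJ)/def2-SVP in the gas phase, unless something else is named, and a barrier is counted from the separated molecules.

What does it cost to bend each molecule into the shape it has in the ring? Here the electronic distortion energy of partner B at B3LYP-D3(BJ)/def2-SVP in the gas phase, 9.5 kcal/mol, is smaller than that of partner A, 27.8 kcal/mol. Set against these costs is what the two bent molecules get back from each other, and the 27.8 kcal/mol of electronic energy to distort partner A, the 9.5 kcal/mol of electronic energy to distort partner B and the electronic interaction energy of -20.3 kcal/mol between them add up to the barrier of 17.0 kcal/mol in electronic energy above the separated molecules at B3LYP-D3(BJ)/def2-SVP in the gas phase.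

How high is the climb in free energy? You arrive at a barrier of 38.9 kcal/mol in free energy (low modes after Grimme, 1 M) above the separated molecules at M06-2X/def2-TZVP//B3LYP-D3(BJ)/def2-SVP in the gas phase.

And where does the step end? The computed answer is a reaction energy of -7.9 kcal/mol in free energy (low modes after Grimme, 1 M) between the separate, relaxed molecules of the two sides at M06-2X/def2-TZVP//B3LYP-D3(BJ)/def2-SVP in the gas phase.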